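I start with the bonds. In `C[N:8](C)[C:1][CH2:2]Oc1ccccc1>>C[N:8](C)/[CH:1]=[CH:2]/Oc1ccccc1`, H2-C1 has to form and H2-C2 has to break. As drawn, from left to right, this step is a 1,2-shift of hydrogen in a singlet carbene.

Now I read the left side atom by atom. C1 is bonded to N8 and to C2, and to nothing else. N8 carries two methyl groups besides C1. C2 carries H2, a second hydrogen and an oxygen. That oxygen carries a phenyl ring.

Now the right side. C1 is bonded to N8, C2 and the former H2. C2 keeps its oxygen and its other hydrogen. C2-C1 rises to a double bond. N8 and its two methyl groups stay attached as drawn. The phenyl ring stays on its oxygen as drawn. That settles what moves: H2 goes from C2 to C1, and every other atom keeps its neighbours.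

Next I fix the terms I will use. The level is B3LYP-D3(BJ)/def2-SVP in the gas phase and the energies are given in electronic energy, unless something else is named; a barrier is counted from the minimum at the reactant end of the path. By bond order is meant the Wiberg bond order in the IAO basis, by charge the IAO charge.

From here on I watch C1, C2 and H2. I follow H2 along the path. Where does the transition state lie? The transition state lies at 55% of the stretch of the path in which the bonds change. I stop there and look at H2, with its distance to C1 and to C2. At 55% of the stretch of the path in which the bonds change the electronic energy at B3LYP-D3(BJ)/def2-SVP in the gas phase is 30.8 kcal/mol above the minimum at the reactant end of the path, with H2-C1 at 1.31 Å (bond order 0.47), H2-C2 at 1.38 Å (0.42). I note those two lengths and those two bond orders, and I move on.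

How high is the barrier? The climb comes out as a barrier of 30.8 kcal/mol in electronic energy above the minimum at the reactant end of the path at B3LYP-D3(BJ)/def2-SVP in the gas phase. Beside it I set a barrier of 34.6 kcal/mol in electronic energy above the minimum at the reactant end of the path at ωB97M-V/def2-TZVP//B3LYP-D3(BJ)/def2-SVP in the gas phase.

I want a measure of progress for H2-C1 and H2-C2 at this saddle point. How far have these two bonds changed at the transition state? The two forming and breaking bonds have made 52% of their change in bond order at the transition state, on average: by that measure (under 40% early, over 60% late) it is central; where it lies on the way, in per cent of the stretch, is another measure. The path has a single stage.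

I stay with H2 and turn to the stretch past the saddle point. What do H2-C1 and H2-C2 look like there? At 93% of the stretch of the path in which the bonds change the electronic energy at B3LYP-D3(BJ)/def2-SVP in the gas phase is 9.6 kcal/mol above the minimum at the reactant end of the path, with H2-C1 at 1.14 Å (bond order 0.86), H2-C2 at 1.76 Å (0.07). At 93% of that stretch the path is not yet at its end: the energy there lies 44.1 kcal/mol above the minimum at the product end of the path. For the whole step the calculation gives a reaction energy of -34.5 kcal/mol in electronic energy between the minima at the two ends of the path at B3LYP-D3(BJ)/def2-SVP in the gas phase.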